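Let us begin at the reactant end of the path, with the two partners as drawn and you reading the structures with me. Here is the whole reaction, with labels on the atoms that take part: `COC[NH2+:9][BH3-:7].C[C@H](OC(F)(F)F)[CH:8]=[O:4]>>COC[NH:9][BH2:7].C[C@H](OC(F)(F)F)[CH2:8][OH:4]`. As drawn, from left to right, this step is a transfer of two hydrogens from an amine borane to a carbonyl group.

Take the left side first. In `[BH3-:7][NH2+:9]COC`, N9 is bonded to B7, and it also bears a methoxymethyl group. As drawn, N9 has a formal plus charge and B7 a formal minus charge. N9 holds H9, and B7 holds H7. In `C[C@@H]([CH:8]=[O:4])OC(F)(F)F`, the carbonyl group is made up of C8 and O4. C8 is attached to a carbon that bears a methyl group and a trifluoromethoxy group, and no bond at that carbon changes as drawn.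

Now compare the right side, and notice which hydrogen goes where. Two bonds form, H9-O4 and H7-C8. Two bonds break, H9-N9 and B7-H7. So the hydrogen on nitrogen ends up on oxygen, and the hydrogen on boron ends up on carbon. In `C[C@@H]([CH2:8][OH:4])OC(F)(F)F` the carbonyl group is gone: C8-O4 drops to a single bond. In `[BH2:7][NH:9]COC` the formal charges on N9 and B7 are gone as well.

You need two conventions for the walk along the path. What follows is electronic energy at B3LYP-D3(BJ)/def2-SVP in the gas phase, with each barrier counted from the complex of the two partners, wherever nothing else is named. By bond order is meant the Wiberg bond order in the IAO basis.

Keep your eye on H9 and H7, the two atoms that change partners. The point at 25% of the stretch of the path in which the bonds change has an electronic energy at B3LYP-D3(BJ)/def2-SVP in the gas phase of 4.6 kcal/mol above the complex of the two partners, with 1.60 Å for H9-O4 (bond order 0.13), 1.63 Å for H7-C8 (0.22), 1.05 Å for H9-N9 (0.76), 1.27 Å for B7-H7 (0.72).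

Where does the transition state lie? The transition state is reached at 38% of the stretch of the path in which the bonds change. How high does it stand? The calculation gives a 5.7 kcal/mol barrier at B3LYP-D3(BJ)/def2-SVP in the gas phase, in electronic energy, above the complex of the two partners. Right beside that stands a 10.0 kcal/mol barrier at ωB97M-V/def2-TZVP//B3LYP-D3(BJ)/def2-SVP in the gas phase, in electronic energy, above the complex of the two partners.

How far have the four bonds moved at that saddle point? At the transition state the four forming and breaking bonds stand, on average, at 35% of their change in bond order; under 40% counts as early and over 60% as late, so it is early; the per cent of the stretch measures something else, the place on the way. The path runs in one stage.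

Stay with the same four bonds, H9-O4, H7-C8, H9-N9 and B7-H7, and read them once again. Next, the point at 50% of the stretch of the path in which the bonds change has an electronic energy at B3LYP-D3(BJ)/def2-SVP in the gas phase of 0.5 kcal/mol below the complex of the two partners, with 1.08 Å for H9-O4 (bond order 0.59), 1.18 Å for H7-C8 (0.70), 1.42 Å for H9-N9 (0.29), 1.54 Å for B7-H7 (0.24).

Mind you, the path goes on beyond the point at 50% of that stretch: the energy there is still 19.8 kcal/mol above the minimum at the product end of the path. For the step as a whole, you have a -20.3 kcal/mol reaction energy at B3LYP-D3(BJ)/def2-SVP in the gas phase, in electronic energy, between the minima at the two ends of the path.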